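`FC(F)[C:6]1=[CH:4][C:2](=[O:7])[C:10](=[O:1])[O:9]1>>FC(F)[C:6]([CH:4]=[C:2]=[O:7])=[O:9].[C-:10]#[O+:1]`

`Fc1cccc([C:6]2=[CH:4][C:2](=[O:7])[C:10](=[O:1])[O:9]2)c1>>Fc1cccc([C:6]([CH:4]=[C:2]=[O:7])=[O:9])c1.[C-:10]#[O+:1]`

The two reactions drawn here belong to one class: read from left to right, each is a loss of carbon monoxide from a furan-2,3-dione to an alpha-oxoketene.

One swap separates the two drawings: C6 carries a difluoromethyl group in the difluoromethyl member and a 3-fluorophenyl group in the 3-fluorophenyl member. Everything else is identical, so the atom notes here cover both. Each reactant is a five-membered ring with one ring oxygen. Going round it: O9, then C10 with its carbonyl oxygen O1, then C2 with its carbonyl oxygen O7, then C4 with its hydrogen, then C6, which is bonded back to O9. C4-C6 is the ring double bond. Two bonds break, O9-C10 and C10-C2, and no new bond forms. C10 leaves with O1, and the ring opens into a chain. O9-C6 rises to a double bond. C2-C4 rises to a double bond. C4-C6 drops to a single bond. C10-O1 rises to a triple bond. The varied group sits directly on C6, a reacting atom: C6 keeps all three of its neighbours, and one of them is O9, an end of the breaking O9-C10 bond. The bonds inside the group stay as drawn. Products in both members: carbon monoxide and an alpha-oxoketene, with C6 as its ketone carbon, still bearing the group, and C2 with O7 as its ketene end.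

At 1.0 kcal/mol or less a gap counts as too close to call; the barriers are told in electronic energy, in the gas phase; the energies at both levels rest on the geometries optimised at B3LYP-D3(BJ)/def2-SVP; a barrier means, for both members, the height above the reactant at its lowest located minimum.

The barriers at B3LYP-D3(BJ)/def2-SVP are 23.9 kcal/mol for the difluoromethyl member and 28.1 kcal/mol for the 3-fluorophenyl member, a gap of 4.2 kcal/mol with the difluoromethyl member as the lower.

At B3LYP-D3(BJ)/def2-TZVP the barrier is 20.4 kcal/mol for the difluoromethyl member and 24.8 kcal/mol for the 3-fluorophenyl member: the two lie 4.4 kcal/mol apart, and the difluoromethyl member has the lower barrier.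

The change from B3LYP-D3(BJ)/def2-SVP to B3LYP-D3(BJ)/def2-TZVP moves the difluoromethyl member's barrier by -3.5 kcal/mol and the 3-fluorophenyl member's by -3.3 kcal/mol; taken as the 3-fluorophenyl member's barrier less the difluoromethyl member's, the gap is +4.2 kcal/mol at B3LYP-D3(BJ)/def2-SVP and +4.4 kcal/mol at B3LYP-D3(BJ)/def2-TZVP, a move of 0.2 kcal/mol.

Over 345 counted pairs, made of 238 reactions of this class, by size, the median move is 3.4 kcal/mol for a barrier and 0.2 kcal/mol for a gap, and eight gaps of ten move by 0.7 kcal/mol or less; counted over the 196 pairs whose gap is called at B3LYP-D3(BJ)/def2-SVP: the same order at B3LYP-D3(BJ)/def2-TZVP in 179, the other order in none, too close to call in 17; this pair is one of those counted.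

For a further pair of this class, the gap at B3LYP-D3(BJ)/def2-TZVP is estimated as the gap at B3LYP-D3(BJ)/def2-SVP, plus or minus 0.7 kcal/mol in eight cases of ten; a barrier by itself moves by 3.4 kcal/mol in the median, at least twice as far as a gap (0.2 kcal/mol); what is counted is how the change of level carries through a pair, not the error of either level.

For this pair the gap's move is 0.2 kcal/mol: within the 0.7 kcal/mol of eight in ten; and the order stands: the lower barrier is the difluoromethyl member's at B3LYP-D3(BJ)/def2-SVP and at B3LYP-D3(BJ)/def2-TZVP.

How often such an estimate holds was counted on some computed cases of the class; for further cases it may hold less often.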